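I have one step in front of me: `FC(F)(F)c1ccc(S[C:6]([O:3][CH2:8][CH:5]=[CH2:2])=[S:9])cc1>>FC(F)(F)c1ccc(S[C:6](=[O:3])[S:9][CH2:2][CH:5]=[CH2:8])cc1`. The step drawn here, read from left to right, is a concerted [3,3] rearrangement of an O-allylic thiono compound to the S-allylic thiolo compound.

The forecaster thought of the allyl group moving across the thiocarbonyl system. I read the same drawing and commit to what it shows. C6 carries O3, S9 and the sulfur of the arylthio group. The aryl ring bears the trifluoromethyl group. In the reactant O3 holds C8, C8 holds C5, and C5 is drawn double to C2. In the same step S9-C2 forms and O3-C8 breaks. C6-O3 rises to a double bond and S9-C6 drops to a single bond. C8-C5 rises to a double bond and C5-C2 drops to a single bond. The transition state in question is the boat. Its ring holds six atoms: O3, C8, C5, C2, S9 and C6.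

I take the forecast next. The forecaster reasoned that the new carbon-oxygen double bond would be much stronger than the lost carbon-sulfur double bond. It concluded that the step would be clearly exothermic. It reasoned that the transition state should therefore come early. S9-C2 should still be long at that point, with the large sulfur lone pair reaching the alkene end from afar. The forecaster argued that the forming contact would sit well beyond a normal carbon-sulfur single bond. O3-C8 should be stretched only modestly. The forecaster assumed that shifts of this kind would go with moderate heating. It reasoned that such heating would give an estimate for the chair arrangement. The forecaster argued that the boat would suffer from eclipsing and from poor alignment of the allyl orbitals, so it expected a barrier some way above that chair estimate.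

Now I turn to the calculation. Energies are given in electronic energy at ωB97M-V/def2-TZVP//B3LYP-D3(BJ)/def2-SVP in the gas phase, unless something else is named, and a barrier is counted from the reactant at its lowest located minimum. For the two ends of the step I write down a reaction energy in electronic energy between the separate, relaxed molecules of the two sides at ωB97M-V/def2-TZVP//B3LYP-D3(BJ)/def2-SVP in the gas phase that comes to -13.5 kcal/mol.

Next comes the height of the saddle point. Keeping the structures of the saddle point and of the minima on both sides as B3LYP-D3(BJ)/def2-SVP gave them, the barrier in electronic energy above the reactant at its lowest located minimum in the gas phase is 26.4 kcal/mol at B3LYP-D3(BJ)/def2-SVP, 32.9 kcal/mol at M06-2X/6-31G(d), 27.6 kcal/mol at PBE0-D3(BJ)/def2-TZVP, 33.6 kcal/mol at ωB97X-D/def2-SVP and 31.2 kcal/mol at ωB97M-V/def2-TZVP. The blind forecast of 30.0 kcal/mol for the barrier in electronic energy above the reactant at its lowest located minimum at ωB97M-V/def2-TZVP//B3LYP-D3(BJ)/def2-SVP in the gas phase was 1.2 kcal/mol too low, which counts as a hit.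

I check the medium now, starting with toluene. Going from the gas phase to a conductor-like polarizable continuum model of toluene at B3LYP-D3(BJ)/def2-SVP, in electronic energy, moves the barrier, counted from the reactant at its lowest located minimum, by 0.9 kcal/mol, which counts as about the same. Going from the gas phase to the SMD (solvation model based on density) continuum model of toluene at B3LYP-D3(BJ)/def2-SVP, in electronic energy, lowers the barrier, counted from the reactant at its lowest located minimum, by 1.2 kcal/mol. Acetonitrile is my next stop. Going from the gas phase to a conductor-like polarizable continuum model of acetonitrile at B3LYP-D3(BJ)/def2-SVP, in electronic energy, lowers the barrier, counted from the reactant at its lowest located minimum, by 1.5 kcal/mol. Going from the gas phase to the SMD (solvation model based on density) continuum model of acetonitrile at B3LYP-D3(BJ)/def2-SVP, in electronic energy, lowers the barrier, counted from the reactant at its lowest located minimum, by 1.8 kcal/mol.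

Now the geometry, one bond at a time. The optimised reactant has an O3-C8 distance of 1.45 Å at the reactant end of the path. The saddle point has an O3-C8 distance of 1.90 Å at the transition state. The forecast of 2.05 Å for O3-C8 was 0.15 Å too long, which counts as a hit.

I go on to the forming bond. The optimised product has an S9-C2 distance of 1.85 Å at the product end of the path. The saddle point shows an S9-C2 distance of 2.60 Å at the transition state. The forecast of 2.60 Å for S9-C2 was exactly right, which counts as a hit.

One question remains: what does the saddle point look like? The bond orders are of Wiberg's kind, in the IAO basis and the charges are IAO charges, at B3LYP-D3(BJ)/def2-SVP. For the two bonds drawn as forming and breaking, I note a bond order of 0.29 for S9-C2 at the transition state and a bond order of 0.42 for O3-C8. Around C6 the computed structure has a bond order of 1.45 for C6-O3 and a bond order of 1.41 for S9-C6. Along the allyl chain it has a bond order of 1.35 for C8-C5 and a bond order of 1.56 for C5-C2.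

I look at one atom on each side of the ring. O3 goes from a charge of -0.29 e on O3 at the reactant end of the path to a charge of -0.37 e on O3 at the transition state. C2 goes from a charge of -0.26 e on C2 at the reactant end of the path to a charge of -0.18 e on C2 at the transition state.

How far has each bond come? S9-C2 stands at 30% of its change in bond order. O3-C8 stands at 53% of its change in bond order. On average the two forming and breaking bonds stand at 41% of their change in bond order. At the transition state, O3-C8 is further along than S9-C2. How many stages does the path have? The path runs in one stage. The blind forecast that the transition state would be early does not hold: the saddle point is central.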